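`COC(=O)C[C@:3]12[N:2]=[N:11][C@H:10]([N:9]=[N:8]1)[C:7](C)=[CH:6]2`

A methylene group ending in a methyl ester sits on C3 and one hydrogen on C10 in the labelled structures of `COC(=O)C[C@:3]12[N:2]=[N:11][C@H:10]([N:9]=[N:8]1)[C:7](C)=[CH:6]2>>COC(=O)C[c:3]1[n:2][n:11][cH:10][c:7](C)[cH:6]1.[N:9]#[N:8]`. On the ring carbons next to them, C6 bears a hydrogen and C7 a methyl group. As drawn, from left to right, this step is a retro-Diels-Alder loss of dinitrogen from the bicyclic adduct of an azine and an alkyne. The reactant `COC(=O)C[C@:3]12[CH:6]=[C:7](C)[C@H:10]([N:11]=[N:2]1)[N:9]=[N:8]2` is one molecule in which three bridges of two atoms each span C3 and C10: N2-N11, N8-N9 and C6-C7, each drawn as a double bond. Any two of the bridges close a six-membered ring with the two bridgehead carbons. The product side holds two molecules: `COC(=O)C[c:3]1[cH:6][c:7](C)[cH:10][n:11][n:2]1` and `[N:9]#[N:8]`, dinitrogen. Two bonds break, C3-N8 and N9-C10, and no bond joins atoms that stand apart in the reactant. The bridge N8-N9 departs as dinitrogen, with its double bond drawn as a triple bond on the product side. The ring of C3, N2, N11, C10, C7 and C6 is what remains of the bicycle, and in the product it has two adjacent nitrogen atoms, N2 and N11. Within it, C3-N2, C3-C6, C10-N11 and C10-C7, single bonds in the reactant, gain double-bond character, while N11-N2 and C6-C7 lose double-bond character. C3 and C10 each have four bonded atoms in the reactant and three in the product, and both stereocentres are gone. The class is one in which one molecule becomes two; the two reaction energies told here are taken between the separate, relaxed molecules of the two sides, as the product side's energy less the reactant side's; geometries, harmonic frequencies and energies are all computed at B3LYP-D3(BJ)/def2-SVP in the gas phase. This step has an electronic reaction energy of -59.5 kcal/mol; with zero-point energy it stands at -62.0 kcal/mol: a correction of -2.5 kcal/mol. The correction is a change in zero-point energy, the energy that every vibration keeps even at absolute zero: where one molecule splits, some of its vibrations turn into translation and rotation of the two parts, which takes from the product side's zero-point energy. Taking every class together, over 8,900 computed steps in which one molecule becomes two, none larger than 27 non-hydrogen atoms, the median of the corrections is -3.7 kcal/mol and four in five fall between -5.0 kcal/mol and -2.4 kcal/mol; so the rule by the count of molecules reads, for a step of no known class: its electronic reaction energy less 3.7 kcal/mol, with 1.3 kcal/mol as the margin. Counting this class alone, 54 steps give a median correction of -2.4 kcal/mol, four in five between -2.5 kcal/mol and -2.2 kcal/mol; the step told here stands at the lower end of that range. To estimate the reaction energy with zero-point energy of a further step of this class, take 2.4 kcal/mol off its electronic reaction energy and allow a margin of 0.2 kcal/mol (how far that range reaches from its median: at least four in five of the counted steps stay within that margin); what the margin covers is the correction's spread, not the error of a reaction energy. For this step the estimate by the count of molecules is -63.2 kcal/mol, the computed value -62.0 kcal/mol: 1.2 kcal/mol away, inside the count's margin of 1.3 kcal/mol. The class's rule yields -59.5 kcal/mol less 2.4 kcal/mol, that is -61.9 kcal/mol, and leaves 0.1 kcal/mol to the computed -62.0 kcal/mol: inside the class's margin of 0.2 kcal/mol; on this step the class's rule is the closer of the two.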